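I start at the reactant end, with every bond still as drawn. The molecule is `[H]/[O+]=[CH:9]/[CH:6]=[C:4](/C)[NH:1][O-:3]`. I walk the chain. O3 carries a formal negative charge and is bonded to N1. N1 bears a hydrogen and is bonded to C4. C4 holds a methyl group and is drawn with a double bond to C6. C6 is drawn with a single bond to C9. C9 is drawn with a double bond to an oxygen that bears a hydrogen and a formal positive charge. So the two formal charges stand at opposite ends of one chain.

Now the product, `C[C:4]1=[CH:6][CH:9](O)[O:3][NH:1]1`. I count its ring: O3, N1, C4, C6, C9. Five atoms. The oxygen on C9 is now a hydroxyl group, and neither formal charge remains. I compare the two drawings bond by bond. Only one bond is new: C9-O3 forms. Nothing breaks. The double bond from C9 to the protonated oxygen drops to a single bond, and that is the whole step as drawn, `[H]/[O+]=[CH:9]/[CH:6]=[C:4](/C)[NH:1][O-:3]>>C[C:4]1=[CH:6][CH:9](O)[O:3][NH:1]1`.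

The reacting atoms at the transition state form a ring of five atoms, the same five I just counted.

I write down what is open. How long is C9-O3 at the top of the path? Where in the stretch of bond change does the top lie? How high is it? Does the path run through in one go? And where do the atoms stand at the product end?

I need conventions before I look at anything. For bonds, the bond orders are of Wiberg's kind, in the IAO basis and the charges are IAO charges. For energies, energies are given in electronic energy at B3LYP-D3(BJ)/def2-SVP in the gas phase, unless something else is named, and a barrier is counted from the minimum at the reactant end of the path.

I take the shape of the path as my opening item. In the calculation, the path has a single stage. Good. Then I have one top to find and one contact to watch, the one between the carbon end and the charged oxygen.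

I go to the top and look at that contact. There, 48% into the stretch of the path in which the bonds change, the electronic energy at B3LYP-D3(BJ)/def2-SVP in the gas phase stands at 21.1 kcal/mol above the minimum at the reactant end of the path; C9-O3 is 2.03 Å long (bond order 0.42). I commit to this point as the saddle: the transition state comes at 48% of the stretch of the path in which the bonds change. What does that say about the character of the saddle point? The verdict of the calculation is that judged by how far the bond changes have come, the transition state is early.

How high is the climb? The path itself has a 21.1 kcal/mol barrier in electronic energy above the minimum at the reactant end of the path at B3LYP-D3(BJ)/def2-SVP in the gas phase. On the same geometries the second level yields a 19.4 kcal/mol barrier in electronic energy above the minimum at the reactant end of the path at ωB97M-V/def2-TZVP//B3LYP-D3(BJ)/def2-SVP in the gas phase.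

Next I ask where the new bond passes the midpoint of its own change. By the computed bond orders, C9-O3 reaches half of its change at 57% of the stretch of the path in which the bonds change.

One thing is left to look at. I go to the product end of the stretch and check the ring closure, again at the contact between C9 and O3. What length and what bond order does it have there, and what is left of the energy? Here 99% into the stretch of the path in which the bonds change, the electronic energy at B3LYP-D3(BJ)/def2-SVP in the gas phase stands at 2.6 kcal/mol above the minimum at the reactant end of the path; C9-O3 is 1.49 Å long (bond order 0.88).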